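Which bonds change in `C[S@:8]([CH2:9][CH3:4])=[N:1]S(=O)(=O)c1ccccc1>>[CH2:4]=[CH2:9].C[S:8][NH:1]S(=O)(=O)c1ccccc1`, and how high is the barrier of this step? The bond H4-N1 has to form, while H4-C4 and C9-S8 have to break. As drawn, from left to right, this step is a syn elimination of a sulfilimine over five centres, the nitrogen taking the beta hydrogen, giving an alkene and a sulfenamide. The reactant is a sulfilimine whose sulfur, S8, carries three substituents: a methyl group, an ethyl group attached through C9, and N1 by a bond drawn double. S8 is a stereocentre as drawn. N1 bears a benzenesulfonyl group, whose sulfonyl sulfur carries two oxygens and a phenyl ring, and N1 has no hydrogen in the reactant. C9 is a methylene carbon bonded to S8 and to C4. C4 is the methyl carbon at the end of the ethyl group, and H4 is one of its three hydrogens. N1 and C4 are not bonded to each other: the drawn path from N1 to H4 runs through S8, C9 and C4. Two molecules form. In ethene, C4-C9 rises to a double bond, and each of these carbons now bears two hydrogens. In the sulfenamide, N1 bears the former H4 and the sulfonyl group, and S8 is a divalent sulfur between the methyl group and N1, its bond to nitrogen drawn single. The two barriers told here count from the reactant at its lowest located minimum; in this class one molecule passes through the saddle point; all at B3LYP-D3(BJ)/def2-SVP, geometries and harmonic frequencies too, as an ideal gas at 298.15 K and 1 atm. Three terms lead from the electronic barrier to the free energy of activation: zero-point energy, thermal enthalpy, and minus the temperature times the entropy, each as a change. For this step the calculation gives 22.8 kcal/mol in electronic energy and 19.4 kcal/mol in free energy: its correction is -3.4 kcal/mol. 95 steps counted for the class: a median correction of -3.6 kcal/mol, four in five between -4.2 kcal/mol and -3.1 kcal/mol; this step's correction lies inside that range. The electronic barrier of a further step, lowered by 3.6 kcal/mol, estimates the barrier in free energy; the margin, 0.6 kcal/mol, was enough for at least four in five counted steps. On this step the rule predicts 19.2 kcal/mol, the calculation finds 19.4 kcal/mol, 0.2 kcal/mol away, inside the margin. On the same geometries the more reliable ωB97M-V/def2-TZVP gives this step an electronic barrier of 34.3 kcal/mol.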